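`c1cc([C+]([CH:8]=[CH2:2])[CH:9]=[CH2:4])co1`

Right, structures before anything else. The cationic carbon in the middle carries three groups: a furan ring and two vinyl arms. One arm runs from C8 out to C2, the other from C9 out to C4. C2 and C4 are the two methylene ends. C8 and C9 are each bonded directly to the central carbon. The furan ring stands on that same central carbon, one atom away from both C8 and C9, and it holds no labelled atom.

Now I write the step down: `c1cc([C+]([CH:8]=[CH2:2])[CH:9]=[CH2:4])co1>>c1cc(C2=[CH:9][CH2:4][CH2:2][CH+:8]2)co1`.

As drawn, from left to right, this step is a 4 pi electrocyclic ring closure of a pentadienyl cation.

I go through the bonds one at a time. C2-C4 forms, and it is the one new bond. C2-C8 drops to a single bond. C9-C4 drops to a single bond. On the right, one double bond remains in the chain, between C9 and the carbon that bears the furan ring. The formal positive charge has moved from the central carbon to C8. The five carbons of the chain now make a five-membered ring, and the furan ring hangs on it, drawn alike on both sides.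

Now I list what is open. How high is the barrier? From which point do I count it? How far does the figure move between levels on the same geometries? Where does the step end?

I need an energy convention before I answer any of that. Here it is: the level is ωB97M-V/def2-TZVP//B3LYP-D3(BJ)/def2-SVP in the gas phase and the energies are given in electronic energy, unless something else is named; a barrier is counted from the reactant at its lowest located minimum.

Height comes next. The calculation gives a 14.3 kcal/mol barrier in electronic energy above the reactant at its lowest located minimum at ωB97M-V/def2-TZVP//B3LYP-D3(BJ)/def2-SVP in the gas phase.

Now the zero. The path has a minimum of its own at its reactant end, and I can count from there. The same saddle point then carries a 14.1 kcal/mol barrier in electronic energy above the minimum at the reactant end of the path at ωB97M-V/def2-TZVP//B3LYP-D3(BJ)/def2-SVP in the gas phase. I keep both figures, each with its own starting point.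

What do other levels make of this saddle point? The barrier in electronic energy above the reactant at its lowest located minimum in the gas phase, always with the saddle point and the minima on both sides as optimised at B3LYP-D3(BJ)/def2-SVP, comes to 16.1 kcal/mol at B3LYP-D3(BJ)/def2-SVP, 16.2 kcal/mol at B3LYP-D3(BJ)/6-31G(d), 15.2 kcal/mol at M06-2X/def2-TZVP, 15.0 kcal/mol at ωB97X-D/def2-SVP and 14.3 kcal/mol at ωB97M-V/def2-TZVP.

I take the shifts one by one, each against the level of the geometry. I begin with the swap of basis set: in electronic energy in the gas phase, the change from B3LYP-D3(BJ)/def2-SVP to B3LYP-D3(BJ)/6-31G(d)//B3LYP-D3(BJ)/def2-SVP moves the barrier, counted from the reactant at its lowest located minimum, by 0.1 kcal/mol, which counts as about the same. Then I change the functional and the basis: in electronic energy in the gas phase, the change from B3LYP-D3(BJ)/def2-SVP to M06-2X/def2-TZVP//B3LYP-D3(BJ)/def2-SVP moves the barrier, counted from the reactant at its lowest located minimum, by 0.9 kcal/mol, which counts as about the same. The third swap keeps the basis and changes the functional: in electronic energy in the gas phase, the change from B3LYP-D3(BJ)/def2-SVP to ωB97X-D/def2-SVP//B3LYP-D3(BJ)/def2-SVP lowers the barrier, counted from the reactant at its lowest located minimum, by 1.1 kcal/mol.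

That leaves the end of the step, the ring cation on the right.

The closure shows a reaction energy of -7.4 kcal/mol in electronic energy between the minima at the two ends of the path at B3LYP-D3(BJ)/def2-SVP in the gas phase.

It also shows a reaction energy of -10.7 kcal/mol in electronic energy between the minima at the two ends of the path at ωB97M-V/def2-TZVP//B3LYP-D3(BJ)/def2-SVP in the gas phase.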